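The reaction as drawn: `C/[N+:4]([CH2-:2])=[CH:5]/[C:1](C)=O.COCC[C:9]#[CH:7]>>COCC[C:9]1=[CH:7][CH2:2][N:4](C)[C@H:5]1[C:1](C)=O`. As drawn, from left to right, this step is a 1,3-dipolar cycloaddition of an azomethine ylide to an alkyne.

What does the ylide carry at its reacting atoms? Its methylene end, C2, bears two hydrogens and the formal negative charge. C2 is attached to N4, which bears a methyl group and the formal positive charge. C5, joined to N4 by the double bond, bears one hydrogen and the acetyl group, whose carbonyl carbon is C1.

What does the alkyne carry? C7 is its terminal carbon and bears one hydrogen. C9 bears a chain of two methylene groups that ends in a methoxy group.

Which bonds change? Two bonds form. C5-C9 joins the acetyl-bearing carbon to the chain-bearing alkyne carbon, and C2-C7 joins the methylene end to the terminal alkyne carbon. C9-C7 drops to a double bond. The carbon-nitrogen double bond of the ylide is a single bond in the product, and no formal charge remains.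

What is new in the product? It holds a five-membered ring of four carbons and one nitrogen. C5 is now a stereocentre.

In the steps of this class two molecules meet at the saddle point; either barrier is a height above the separated molecules; energies, harmonic frequencies and geometries are from B3LYP-D3(BJ)/def2-SVP, each gas ideal, 1 atm, 298.15 K. To the electronic barrier are added the changes in zero-point energy and thermal enthalpy and the entropy term, which is minus the temperature times the change in entropy. This step has an electronic barrier of 2.1 kcal/mol; in free energy it stands at 17.5 kcal/mol: a correction of +15.4 kcal/mol. By itself the entropy term is +14.5 kcal/mol: two molecules that moved freely are one unit at the saddle point, and that motion is now vibration. Among 209 steps of this class the correction runs from +11.9 kcal/mol to +15.4 kcal/mol in four cases of five, with +13.2 kcal/mol as its median; the step told here lies at the upper end of that range. With only the electronic barrier of a further step in hand: add 13.2 kcal/mol, keep 2.2 kcal/mol as margin; at least four of five counted steps lay inside. 2.1 kcal/mol plus 13.2 kcal/mol makes 15.3 kcal/mol; computed: 17.5 kcal/mol; the gap, 2.2 kcal/mol, lies inside the margin.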